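On seeing `C[S:8]Cc1ccco1.C/C=C/[CH2:7][Cl:4]>>C/C=C/[CH2:7][S@@+:8](C)Cc1ccco1.[Cl-:4]`, the forecaster thought of a lone pair on S8 attacking C7 from the side opposite Cl4. The step drawn here, read from left to right, is a bimolecular alkylation of a sulfide by an alkyl halide to a sulfonium salt. Partner A is `C[S:8]Cc1ccco1`, which bears S8, and partner B is `C/C=C/[CH2:7][Cl:4]`, which bears Cl4 and C7. On the left, S8 carries a methyl group and a methylene group that leads to a furan ring. That ring has five atoms, one of them oxygen. C7 is a methylene carbon placed between Cl4 and a carbon-carbon double bond. S8-C7 forms and C7-Cl4 breaks. On the right, S8 bears three carbon groups and a formal positive charge, and the chlorine stands apart as chloride.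

The forecaster reasoned that a primary carbon would leave room for the attack. It also reasoned that the double bond should spread the partial positive charge on C7, and it expected a barrier below that of a simple primary chloride. The forecaster judged sulfur a soft atom and a good match for a soft carbon. The forecaster reasoned that the ring should draw some electron density from S8, but it thought the loss too slight to blunt the attack. Two neutral molecules should separate charge as they react, and a polar medium should bring the barrier down. The forecaster pictured both partial bonds stretched to a similar degree, and it concluded that the transition state should be central. It guessed a length for each of the two bonds and a height for the barrier from these considerations alone.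

The calculation locates a saddle point with a single imaginary frequency of 203i cm-1, and along the path the bonds change in one stage. S8-C7 makes up 47% of the stretching of the two forming and breaking bonds in the imaginary mode, and C7-Cl4 makes up 53% of the stretching of the two forming and breaking bonds in the imaginary mode. How long are the two changing bonds at that point? On the side of the chlorine, the path starts from C7-Cl4 measuring 1.86 Å at the reactant end of the path, and the saddle point has C7-Cl4 measuring 2.54 Å at the transition state. The forecast of 2.35 Å for C7-Cl4 is 0.19 Å shorter than the calculated value. On the side of the sulfur, the path ends with S8-C7 measuring 1.86 Å at the product end of the path, and the saddle point has S8-C7 measuring 2.71 Å at the transition state. The forecast of 2.40 Å for S8-C7 is 0.31 Å shorter than the calculated value.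

Bonding at the saddle point comes next: the charges are IAO charges and the bond orders are of Wiberg's kind, in the IAO basis, at B3LYP-D3(BJ)/ma-def2-SVP (with p functions on hydrogen). The optimised structure has a bond order of 0.25 for S8-C7 at the transition state and a bond order of 0.31 for C7-Cl4. S8-C7 has made 27% of its change in bond order, and C7-Cl4 has made 67% of its change in bond order. On average the two forming and breaking bonds stand at 47% of their change in bond order. As to the position of the saddle point on the path, the blind forecast that the transition state would be central holds: this is a central transition state.

The charges of the two outer atoms of the reacting unit can now be read against their starting values. The sulfur goes from 0.04 e on S8 at the reactant end of the path to 0.21 e on S8 at the transition state. The chlorine goes from -0.21 e on Cl4 at the reactant end of the path to -0.73 e on Cl4 at the transition state. Between the two molecules, partner A has given up 0.23 e of charge at the transition state, and partner B has taken up 0.23 e of charge at the transition state. The frontier orbitals of the separate partners belong to the same question of which way electrons travel. The gap from the HOMO of partner B to the LUMO of partner A at B3LYP-D3(BJ)/ma-def2-SVP (with p functions on hydrogen), 6.7 eV, is larger than the gap from the HOMO of partner A to the LUMO of partner B at B3LYP-D3(BJ)/ma-def2-SVP (with p functions on hydrogen), 5.5 eV.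

Energies enter at this point: the level is ωB97M-V/def2-TZVP//B3LYP-D3(BJ)/ma-def2-SVP (with p functions on hydrogen) in a conductor-like polarizable continuum model of acetonitrile and the energies are given in electronic energy, unless something else is named; a barrier is counted from the separated molecules; the geometries were optimised in that medium too. The cost of bringing each partner into its shape at the saddle point is the first item. The electronic distortion energy of partner A at B3LYP-D3(BJ)/ma-def2-SVP (with p functions on hydrogen) in a conductor-like polarizable continuum model of acetonitrile, 0.1 kcal/mol, is smaller than that of partner B, 14.3 kcal/mol. Contact between the two distorted partners brings an electronic interaction energy of -9.3 kcal/mol between the two distorted partners at the transition state at B3LYP-D3(BJ)/ma-def2-SVP (with p functions on hydrogen) in a conductor-like polarizable continuum model of acetonitrile. Between the two ends of the step stands a -0.2 kcal/mol reaction energy in electronic energy between the separate, relaxed molecules of the two sides at ωB97M-V/def2-TZVP//B3LYP-D3(BJ)/ma-def2-SVP (with p functions on hydrogen) in a conductor-like polarizable continuum model of acetonitrile. A first figure for the climb is a 5.0 kcal/mol barrier in electronic energy above the separated molecules at B3LYP-D3(BJ)/ma-def2-SVP (with p functions on hydrogen) in a conductor-like polarizable continuum model of acetonitrile. The second figure is a 16.9 kcal/mol barrier in electronic energy above the separated molecules at ωB97M-V/def2-TZVP//B3LYP-D3(BJ)/ma-def2-SVP (with p functions on hydrogen) in a conductor-like polarizable continuum model of acetonitrile. The blind forecast of 22.0 kcal/mol for the barrier in electronic energy above the separated molecules at ωB97M-V/def2-TZVP//B3LYP-D3(BJ)/ma-def2-SVP (with p functions on hydrogen) in a conductor-like polarizable continuum model of acetonitrile lies 5.1 kcal/mol over the calculated value.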